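`[CH:4]#[N+:7][CH2-:8].C[C:5](C)=[CH:6]Oc1ccccc1>>C[C:5]1(C)[CH:4]=[N:7][CH2:8][C@H:6]1Oc1ccccc1`

`[CH:4]#[N+:7][CH2-:8].COC(OC)[CH:6]=[C:5](C)C>>COC(OC)[C@@H:6]1[CH2:8][N:7]=[CH:4][C:5]1(C)C`

The two reactions drawn here belong to one class: read from left to right, each is a 1,3-dipolar cycloaddition of a nitrile ylide to an alkene.

Same in the phenoxy member and the dimethoxymethyl member: the dipole is the nitrile ylide, three heavy atoms in a row, with C4 as a terminal carbon bearing one hydrogen, N7 in the middle carrying the formal plus charge, and C8 as a methylene end carrying the formal minus charge. The alkene is built the same way around its double bond: C5 holds two methyl groups, C6 holds one hydrogen and the varied group. Two bonds form: C4-C5 and C8-C6. That joins the C4 end of the ylide to the dimethyl carbon and its methylene end to C6. No bond breaks as drawn, C4-N7 drops from a triple to a double bond, and C5-C6 drops to a single bond. The one change between members is the group on C6, an atom that gains a bond. In the phenoxy member C6 carries an oxygen directly, and that oxygen carries a benzene ring. In the dimethoxymethyl member C6 carries a carbon with one hydrogen and two methoxy groups. Each product is a five-membered ring with one nitrogen and one carbon-nitrogen double bond. In it, C5 keeps both methyl groups, and C6 is a stereocentre with the group still attached.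

A barrier means, for both members, the height above the separated molecules; no structure is optimised anew for the other kind of energy: geometries and harmonic frequencies are those of B3LYP-D3(BJ)/def2-SVP; a gap is called only where it is larger than 1.0 kcal/mol; the level and the medium stay the same throughout: B3LYP-D3(BJ)/def2-SVP, in the gas phase; a zero-point-corrected energy holds the electronic energy and the zero-point energy of the harmonic vibrations.

The phenoxy member's barrier stands at 8.7 kcal/mol and the dimethoxymethyl member's at 5.2 kcal/mol in electronic energy, a gap of 3.5 kcal/mol with the dimethoxymethyl member as the lower.

In the zero-point-corrected energy the calculation gives 10.0 kcal/mol for the phenoxy member and 6.6 kcal/mol for the dimethoxymethyl member: the dimethoxymethyl member has the lower barrier, by 3.4 kcal/mol.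

From electronic energy to the zero-point-corrected energy the phenoxy member's barrier moves by +1.3 kcal/mol and the dimethoxymethyl member's by +1.4 kcal/mol; the gap, the dimethoxymethyl member's barrier less the phenoxy member's, goes from -3.5 kcal/mol to -3.4 kcal/mol: a move of 0.1 kcal/mol.

Over 128 counted pairs, made of 130 reactions of this class, a barrier's move has a median size of 1.3 kcal/mol, a gap's move one of 0.2 kcal/mol, and eight of ten gaps move by no more than 0.4 kcal/mol; taken over the 94 pairs whose gap is called in electronic energy: the same order in the zero-point-corrected energy in 93, the other order in none, too close to call in 1; this pair is one of those counted.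

If a further pair of this class is in question, what the gap is in electronic energy serves as the estimate in the zero-point-corrected energy, and eight of ten stay within 0.4 kcal/mol of that; a single barrier is another matter: its median move, 1.3 kcal/mol, is at least twice the gap's, 0.2 kcal/mol; the 0.4 kcal/mol comes from the spread of the gaps' moves and says nothing of the error of the harmonic treatment.

For this pair the gap's move is 0.1 kcal/mol: within the 0.4 kcal/mol that covers eight cases of ten; the dimethoxymethyl member has the lower barrier in electronic energy and in the zero-point-corrected energy alike: the order holds.

How often such an estimate holds was counted on some computed cases of the class; for further cases it may hold less often.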